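What sits on the reacting atoms can be read off the reaction as drawn, `O=[S@@:8]1[O:5][CH2:9][CH:2]=[CH:6][C@H:4]1c1cccc(Cl)c1>>O=[S:8]=[O:5].Clc1cccc(/[CH:4]=[CH:6]/[CH:2]=[CH2:9])c1`. C4 bears a phenyl ring with a chlorine in the meta position, and it is bonded to S8. S8 carries a doubly bonded oxygen and is also bonded to O5. O5 is bonded to the methylene carbon C9, and C2 and C6, joined by a double bond, complete a ring of six atoms. Two bonds must break, C4-S8 and C9-O5. In the same step C6-C2 drops to a single bond, C4-C6 and C2-C9 rise to double bonds, and O5-S8 gains double-bond character.

As drawn, from left to right, this step is a retro-hetero-Diels-Alder loss of sulfur dioxide from a sultine to a diene.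

From these structures the forecaster reasoned that the benzylic position of C4 should ease the break of C4-S8. Partial radical or cationic character at C4 should be stabilised by the aryl ring. The forecaster also reasoned that a fragmentation of this kind should need only mild heating. On the balance of the reaction, the forecaster argued that two new pi bonds, a strengthened sulfur-oxygen bond and an extended conjugated system should outweigh the loss of a weak carbon-sulfur bond and a carbon-oxygen bond. The fragments should then end up below the reactant in electronic energy.

How high is the saddle point? Barriers are counted from the reactant at its lowest located minimum; unless something else is named they are given in electronic energy, in the gas phase, at ωB97M-V/def2-TZVP//B3LYP-D3(BJ)/def2-SVP. On that convention the calculation gives a barrier of 25.9 kcal/mol in electronic energy above the reactant at its lowest located minimum at ωB97M-V/def2-TZVP//B3LYP-D3(BJ)/def2-SVP in the gas phase. The blind forecast of 26.0 kcal/mol for the barrier in electronic energy above the reactant at its lowest located minimum at ωB97M-V/def2-TZVP//B3LYP-D3(BJ)/def2-SVP in the gas phase came out 0.1 kcal/mol too high, which counts as a hit.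

Other kinds of energy quote the same saddle point differently. The zero-point correction brings a barrier of 24.2 kcal/mol in electronic energy with zero-point energy above the reactant at its lowest located minimum at ωB97M-V/def2-TZVP//B3LYP-D3(BJ)/def2-SVP in the gas phase. Enthalpy comes next, with a barrier of 24.4 kcal/mol in enthalpy above the reactant at its lowest located minimum at ωB97M-V/def2-TZVP//B3LYP-D3(BJ)/def2-SVP in the gas phase. The harmonic treatment of the vibrations yields a barrier of 24.0 kcal/mol in free energy (harmonic, 1 atm) above the reactant at its lowest located minimum at ωB97M-V/def2-TZVP//B3LYP-D3(BJ)/def2-SVP in the gas phase. A separate treatment of the low modes yields a barrier of 23.9 kcal/mol in free energy (low modes after Grimme, 1 atm) above the reactant at its lowest located minimum at ωB97M-V/def2-TZVP//B3LYP-D3(BJ)/def2-SVP in the gas phase. A standard state is the reference concentration or pressure at which each dissolved species is taken to stand. The molar standard state gives a barrier of 24.0 kcal/mol in free energy (harmonic, 1 M) above the reactant at its lowest located minimum at ωB97M-V/def2-TZVP//B3LYP-D3(BJ)/def2-SVP in the gas phase. Its counterpart with the separately treated low modes is a barrier of 23.9 kcal/mol in free energy (low modes after Grimme, 1 M) above the reactant at its lowest located minimum at ωB97M-V/def2-TZVP//B3LYP-D3(BJ)/def2-SVP in the gas phase.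

The count can also start from another point. The path's own reactant end offers a zero of its own, and from there the calculation has a barrier of 22.7 kcal/mol in electronic energy above the minimum at the reactant end of the path at ωB97M-V/def2-TZVP//B3LYP-D3(BJ)/def2-SVP in the gas phase.

Where does the step lead? The path closes on a 2.5 kcal/mol reaction energy in electronic energy between the minima at the two ends of the path at B3LYP-D3(BJ)/def2-SVP in the gas phase. The same two ends show a 0.9 kcal/mol reaction energy in electronic energy between the minima at the two ends of the path at ωB97M-V/def2-TZVP//B3LYP-D3(BJ)/def2-SVP in the gas phase. The fragments reach a 6.3 kcal/mol reaction energy in electronic energy between the separate, relaxed molecules of the two sides at ωB97M-V/def2-TZVP//B3LYP-D3(BJ)/def2-SVP in the gas phase. The blind forecast of -4.0 kcal/mol for the reaction energy in electronic energy between the separate, relaxed molecules of the two sides at ωB97M-V/def2-TZVP//B3LYP-D3(BJ)/def2-SVP in the gas phase came out 10.3 kcal/mol too low.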